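I take the drawing as it stands: `C=C/[CH:3]=[C:9](OC(C)C)\[CH:7]=[CH:6]/[CH3:4]>>C=C[CH2:3]/[C:9](OC(C)C)=[CH:7]\[CH:6]=[CH2:4]`. The forecaster pictured a hydrogen moving from the methyl end of a conjugated chain to the far end of that chain. As drawn, from left to right, this step is a [1,5]-sigmatropic hydrogen shift.

Now I read the atoms, one at a time. H4 sits on C4, the methyl carbon. The chain runs from C4 through C6, C7 and C9 to C3. The isopropoxy group sits on C9 and stays on C9. A vinyl group sits on C3. H4-C4 breaks and H4-C3 forms. C6-C7 drops to a single bond, and so does C9-C3. C4-C6 rises to a double bond, and so does C7-C9. On the left, three double bonds stand in one conjugated run. On the right, C3 carries two hydrogens, and the vinyl group stands apart from the diene that runs from C9 to C4. That is all the drawing gives me.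

What would the shift cost? The forecaster reasoned that the oxygen lone pair should help the delocalized cyclic transition state. It thought that this help would trim the barrier a little. The forecaster argued that the lost conjugation should leave the product above the reactant. It expected that uphill energy to raise the barrier back. The forecaster concluded that the two effects should roughly offset each other on top of the intrinsic barrier of the shift.

Where should the hydrogen sit at the top? The forecaster reasoned that an uphill step should move the saddle toward the product. It expected H4-C3 to be the shorter of the two partial bonds. The forecaster argued that the hydrogen should be shared by both ends of the cyclic array, and it concluded that the transition state would be central.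

I set that down and turn to the calculation. Before any energy, I fix the terms: the level is ωB97X-D/def2-SVP//B3LYP-D3(BJ)/def2-SVP in the gas phase, the energies are given in electronic energy with zero-point energy and a barrier is counted from the reactant at its lowest located minimum, unless something else is named. How high is the climb? For this shift the calculation gives a barrier that comes to 36.9 kcal/mol in electronic energy with zero-point energy above the reactant at its lowest located minimum at ωB97X-D/def2-SVP//B3LYP-D3(BJ)/def2-SVP in the gas phase. The blind forecast of 34.0 kcal/mol for the barrier in electronic energy with zero-point energy above the reactant at its lowest located minimum at ωB97X-D/def2-SVP//B3LYP-D3(BJ)/def2-SVP in the gas phase turned out 2.9 kcal/mol too low.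

Where does the product end stand? Next comes a 2.9 kcal/mol reaction energy in electronic energy with zero-point energy between the reactant and the product, each at its lowest located minimum at ωB97X-D/def2-SVP//B3LYP-D3(BJ)/def2-SVP in the gas phase.

Now the saddle point itself. Is it a true saddle? The optimised structure has a single imaginary frequency of 1511i cm-1.

I take the forming bond now. My reference on the product side is H4-C3 at 1.10 Å at the product end of the path. The saddle point has H4-C3 at 1.48 Å at the transition state. The forecast of 1.42 Å for H4-C3 turned out 0.06 Å too short, which counts as a hit.

I go on to the breaking bond. My reference on the reactant side is H4-C4 at 1.10 Å at the reactant end of the path. The saddle point has H4-C4 at 1.42 Å at the transition state. The forecast of 1.46 Å for H4-C4 turned out 0.04 Å too long, which counts as a hit. H4-C4 at the transition state, 1.42 Å, is shorter than H4-C3, 1.48 Å. The forecaster's guess that H4-C3 would be the shorter of the two does not hold.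

Distances alone leave me short, so I need one more measure. Here by bond order is meant the Wiberg bond order in the IAO basis, by charge the IAO charge, at B3LYP-D3(BJ)/def2-SVP. At the top, the moving hydrogen has a bond order of 0.42 for H4-C3 at the transition state and a bond order of 0.47 for H4-C4. Along the chain I find a bond order of 1.41 for C4-C6, a bond order of 1.41 for C7-C9 and a bond order of 1.41 for C6-C7. The remaining chain bond has a bond order of 1.23 for C9-C3.

What does the moving hydrogen carry? I start from a charge of 0.14 e on H4 at the reactant end of the path, then I reach a charge of 0.15 e on H4 at the transition state.

Now the motion over the top. H4-C3 makes up 50% of the stretching of the two forming and breaking bonds in the imaginary mode. Along the path H4-C4 and H4-C3 change together. Along the path the bonds change in one stage.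

How far has each bond come? H4-C3 has covered 46% of the way to its product bond order at the transition state. H4-C4 has covered 51% of the way to its product bond order. The two forming and breaking bonds have made 48% of their change in bond order on average. The blind forecast that the transition state would be central holds: the transition state is central.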